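Which bonds are made and which are lost in `[N-:6]=[N+:5]=[O:1].CC(C)C[CH:9]=[CH2:8]>>CC(C)C[C@@H:9]1[N:6]=[N:5][O:1][CH2:8]1`, and where does this step stand among the others of its class?

The step drawn here, read from left to right, is a 1,3-dipolar cycloaddition of nitrous oxide to an alkene.

O1-C8 and N6-C9 have to be made, and each new bond joins an end of one molecule to an end of the other. No atom leaves its partner, and no bond is lost outright: O1-N5 drops to a single bond, and C8-C9 drops to a single bond. On the left stands nitrous oxide, a chain of three atoms, N6, N5 and O1, joined by double bonds, with a negative formal charge on the terminal N6 and a positive one on the central N5. Beside it stands an alkene whose double bond joins a methylene end, C8, to C9, which carries one hydrogen and an isobutyl group. On the right stands one neutral molecule, a ring of five atoms in the sequence O1, N5, N6, C9, C8, with a double bond between N5 and N6. C9 is a stereocentre as drawn, bonded to N6, C8, its hydrogen and the isobutyl group.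

One set of geometries, optimised at B3LYP-D3(BJ)/def2-SVP, serves both levels; electronic energies in the gas phase are used throughout; by reaction energy is meant the difference between the separate, relaxed molecules of the two sides. For this step the calculation gives a reaction energy of -7.7 kcal/mol at B3LYP-D3(BJ)/def2-SVP and of -4.3 kcal/mol at B3LYP-D3(BJ)/def2-TZVP; the shift is +3.4 kcal/mol. Over 152 counted steps of this class, the median shift is +4.0 kcal/mol and eight of ten fall between +3.4 kcal/mol and +4.7 kcal/mol; this step, one of those counted, lies at the lower end of that span. As to a further step of the class, the class's rule gives that step's reaction energy at B3LYP-D3(BJ)/def2-TZVP as the one at B3LYP-D3(BJ)/def2-SVP plus 4.0 kcal/mol, give or take 0.7 kcal/mol (how far that span reaches from its median); the margin is on the shift between the two levels alone, not on how accurate either level is. Applied to this step, the rule turns -7.7 kcal/mol into -3.7 kcal/mol (plus 4.0 kcal/mol); the calculation at B3LYP-D3(BJ)/def2-TZVP has -4.3 kcal/mol, a gap of 0.6 kcal/mol, inside the margin.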